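`C[C:1]#[N+:5][C-:8](C)[C:3](C)=[O:9]`

Here is the bond to make, C1-O9, in the reaction as drawn: `C[C:1]#[N+:5][C-:8](C)[C:3](C)=[O:9]>>C[c:1]1[n:5][c:8](C)[c:3](C)[o:9]1`. As drawn, from left to right, this step is a ring closure of a C-acyl nitrile ylide to an oxazole. No bond is drawn as broken outright. The reactant `C[C:1]#[N+:5][C-:8](C)[C:3](C)=[O:9]` is an open chain with formal charges on neighbouring atoms: N5 is positive and C8 is negative. C1 carries a methyl group and is triple-bonded to N5. C8 carries a second methyl group and is joined to the acyl carbon C3, which holds a third methyl group and a double bond to O9. C1-O9 closes the ring, C3-O9 drops to a single bond, C8-C3 rises to a double bond, and C1-N5 goes from triple to double. The product `C[c:1]1[n:5][c:8](C)[c:3](C)[o:9]1` is a neutral five-membered ring, and C1 now bears O9 as well as N5 and its methyl group. The geometries come from B3LYP-D3(BJ)/def2-SVP; the barriers, electronic energies in the gas phase, count from the reactant at its lowest located minimum. 3.2 kcal/mol at M06-2X/def2-TZVP, 1.4 kcal/mol at ωB97M-V/def2-TZVP: this step's barrier moves by -1.8 kcal/mol between the two. Of its class 53 steps are computed alike: for them that move has a median of -1.9 kcal/mol, and eight of ten lie between -3.2 kcal/mol and -1.3 kcal/mol: this step lies inside that span. For a next step computed alike, put the ωB97M-V/def2-TZVP barrier at the M06-2X/def2-TZVP barrier plus the class's median, allowance 1.3 kcal/mol: in the class itself that held for eight of ten or more of the steps. Taken as it is, this step's barrier at M06-2X/def2-TZVP misses the one at ωB97M-V/def2-TZVP by 1.8 kcal/mol; with the median added the sum reads 1.3 kcal/mol and misses by 0.1 kcal/mol: within the allowance. The 53 steps counted include this step.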